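Which moves first in this step, the bond that breaks or the bond that forms?

The step as drawn is `O=[S@@:3](c1ncco1)[O:8][CH2:6][CH:1]=[CH2:7]>>O=[S@:3](c1ncco1)([CH2:7][CH:1]=[CH2:6])=[O:8]`.

The step drawn here, read from left to right, is a [2,3] rearrangement of an allyl sulfinate to an allyl sulfone.

Reading the left side atom by atom: S3 carries a doubly bonded oxygen, a carbon of the oxazole ring, and O8. O8 leads on to the allyl chain, in which C6 is the methylene carbon, C1 the middle carbon and C7 the terminal carbon. On the right, C7 is the carbon attached to S3, and O8 has lost its link to the chain. The drawn changes are these: C7-S3 forms and C6-O8 breaks. C7-C1 drops to a single bond, while C1-C6 rises to a double bond and O8-S3 rises to a double bond. The chain thus has to change its point of attachment, from its one end on oxygen to its other end on sulfur.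

How do the reacting atoms stand at the saddle point? They form a ring of five atoms, with S3, O8, C6, C1 and C7 as its members. The optimised structure has lengths of 2.53 Å for C7-S3 and 2.06 Å for C6-O8 at the transition state. The two ends of the path give the reference values, with C6-O8 measuring 1.44 Å at the reactant end of the path and C7-S3 measuring 1.83 Å at the product end of the path.

How far has each bond travelled by then? The charges are IAO charges and the bond orders are of Wiberg's kind, in the IAO basis, at B3LYP-D3(BJ)/def2-SVP. In these terms, C6-O8 has made 62% of its change in bond order at the transition state, and C7-S3 has made 29% of its change in bond order. That settles the opening question: along the path C7-S3 lags behind C6-O8. The degree of balance between the two bonds comes out as a synchronicity of 0.65 at the transition state.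

What is happening inside the allyl chain at this point? The saddle point shows a bond order of 1.43 for C1-C6 at the transition state and a bond order of 1.51 for C7-C1.

Which atoms carry the charge as C6-O8 opens? The path starts with O8 with a charge of -0.56 e at the reactant end of the path and arrives at O8 with a charge of -0.73 e at the transition state. Its partner in the ring has S3 with a charge of 1.27 e at the reactant end of the path and then S3 with a charge of 1.47 e at the transition state.

Where between reactant and product does this structure lie? The saddle point is central, and on average the two forming and breaking bonds stand at 46% of their change in bond order at the transition state.

Does the path stop anywhere along the way at an intermediate? The path runs in one stage.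

How high is the climb to that single saddle point? What follows is electronic energy at ωB97X-D/def2-TZVP on geometries from B3LYP-D3(BJ)/def2-SVP in the gas phase, with each barrier counted from the reactant at its lowest located minimum, wherever nothing else is named. The calculation gives a 37.7 kcal/mol barrier above the reactant at its lowest located minimum, in electronic energy at ωB97X-D/def2-TZVP//B3LYP-D3(BJ)/def2-SVP in the gas phase.

And where does the step end, once the new bond to sulfur is complete? The path closes with a reaction energy that comes to -11.0 kcal/mol between the reactant and the product, each at its lowest located minimum, in electronic energy at ωB97X-D/def2-TZVP//B3LYP-D3(BJ)/def2-SVP in the gas phase.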